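Look at the reaction as drawn, `[CH2:1]=[O+:3][O-:2].COC(=O)[C:8]1=[CH:4]CCC1=O>>COC(=O)[C@@:8]12C(=O)CC[C@@H:4]1[CH2:1][O:3][O:2]2`, and begin with what sits on and next to the reacting atoms. What does C8 carry? You find two carbonyl groups attached to it: the methyl ester group, joined through its carbonyl carbon, and the ring ketone, whose carbonyl carbon is a ring neighbour of C8. What does C4 carry? One hydrogen, with a ring methylene group as its neighbour. So the two ends of the double bond C4-C8 differ: C8 bears the ester group and no hydrogen, and C4 bears a hydrogen and no carbonyl group. And the other molecule? C1 is a methylene end with two hydrogens, double-bonded to O3. O3 carries the formal positive charge and is joined to O2, which carries the formal negative charge.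

As drawn, from left to right, this step is a 1,3-dipolar cycloaddition of a carbonyl oxide to an alkene.

Now follow the atoms across the arrow. Which bonds form? Two of them: C1-C4 joins the methylene end of the carbonyl oxide to the ring carbon that bears the hydrogen, and O2-C8 joins the terminal oxygen to the ring carbon that bears the ester group. What happens to the double bonds as drawn? C1-O3 drops to a single bond, and C4-C8 drops to a single bond. No bond breaks as drawn, and the oxygen-oxygen bond stays in place, with both formal charges gone from the product. What do you see in the product? Count the new ring: C1, O3, O2, C8 and C4, five atoms, with the two oxygens side by side. It shares the C4-C8 bond with the carbocycle of the starting alkene, which keeps its five atoms. C8 now bears O2, C4, the ester group and the ketone carbon. C4 bears C1, C8, its hydrogen and the ring methylene group. The ester group and the ketone stand unchanged in the drawing. One point of shape comes from the calculation: the transition state is s-cis, meaning that the non-reacting exocyclic carbonyl group on C8 has its oxygen on the same side of its bond to C8 as the double bond C4-C8.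

Energies are electronic, at B3LYP-D3(BJ)/def2-SVP in the gas phase, counted from the complex of the two partners; how far a bond has come means the share made of its change in Wiberg bond order between the path's two ends. 1.4 kcal/mol up to the saddle point, -46.9 kcal/mol from end to end of the path. The saddle point has C1-C4 at 2.30 Å (bond order 0.25) and O2-C8 at 2.41 Å (bond order 0.15). 17%: so far, on the mean, the two forming bonds have come at the saddle point; over 105 steps of the class, computed alike, the median is 21%, and the middle eight tenths run from 18% to 28%: this step lies at the lower edge of that span, within a point of its end. Up to a reaction energy of -52.4 kcal/mol, their median, these steps make up the more downhill half, with saddle points at a median of 20%; the other half at 25%: in this class the bonds have come less far at the saddle points of the more downhill steps; this step is of the less downhill half. Over 167 classes computed alike the classes' saddle points lie at a median of 26% in the most downhill third of the classes, by their median reaction energies (-107.9 kcal/mol to -35.0 kcal/mol), of 39% in the middle third and of 51% in the third at the uphill end (-7.8 kcal/mol to +38.4 kcal/mol); this step's class, at -52.4 kcal/mol, stands in the first third; for related steps textbooks know this direction, the more downhill the earlier the saddle point, as the Hammond postulate. A next step of this step's class has 7 points to allow for around the class's median: eight of ten or more of its steps keep within that; less far the more downhill that next step is.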